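Which bonds have to be made and broken when `Br[C:5]1=[CH:9][C@H:1]2O[C@@H:7]1[CH:3]=[CH:2]2>>Br[c:5]1[cH:9][cH:1]o[cH:7]1.[CH:2]#[CH:3]` comes apart?

C1-C2 and C7-C3 are the two bonds that break, while C1-C9 and C5-C7 each rise to a double bond and C3-C2 becomes a triple bond.

The step drawn here, read from left to right, is a retro-Diels-Alder loss of an alkyne from a 7-oxanorbornadiene to a furan.

The reactant `Br[C:5]1=[CH:9][C@@H:1]2[CH:2]=[CH:3][C@H:7]1O2` is a six-membered carbon ring of C1, C9, C5, C7, C3 and C2, with an oxygen bridging C1 and C7. These two bridgehead carbons each bear one hydrogen. The ring has two double bonds as drawn: C9-C5, with bromine on C5 and one hydrogen on C9, and C3-C2, with one hydrogen on each carbon. C9-C5 drops to a single bond. The product side holds two separate molecules. `Br[c:5]1[cH:9][cH:1]o[cH:7]1` is a five-membered ring of the oxygen, C1, C9, C5 and C7, with the bromine on C5. `[CH:2]#[CH:3]` is acetylene, made of C2 and C3 with their hydrogens.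

Reaction energies are differences between the separate, relaxed molecules of the two sides; one set of geometries, optimised at B3LYP-D3(BJ)/def2-SVP, serves both levels; electronic energies in the gas phase are used throughout.

This step's reaction energy reads 13.2 kcal/mol at M06-2X/def2-TZVP and 16.8 kcal/mol at ωB97M-V/def2-TZVP: a shift of +3.6 kcal/mol.

For this class (242 counted steps), shifts run from +3.7 kcal/mol to +5.5 kcal/mol in eight cases of ten, with a median of +4.5 kcal/mol; this step is among those counted and lies under that span.

With a further step of this class in hand, add 4.5 kcal/mol to the value at M06-2X/def2-TZVP, and the result estimates that step's reaction energy at ωB97M-V/def2-TZVP, give or take 1.0 kcal/mol (how far that span reaches from its median); the margin tells how well the one level can stand in for the other in this class, not how accurate either is.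

Worked on this step, 13.2 kcal/mol plus 4.5 kcal/mol makes 17.7 kcal/mol, against 16.8 kcal/mol at ωB97M-V/def2-TZVP, 0.9 kcal/mol away, inside the margin; since the margin is the span's longer side, a step beyond the end nearer the median can still lie inside it.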